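`O=[S@:5]1[CH2:9][C:6](c2cccc(C(F)(F)F)c2)=[CH:2][CH2:8][O:3]1`

Six atoms close the ring in which the bonds change: S5, C9, C6, C2, C8 and O3, as drawn in `O=[S@:5]1[CH2:9][C:6](c2cccc(C(F)(F)F)c2)=[CH:2][CH2:8][O:3]1`. The sulfur carries a further oxygen outside this ring, and C6 carries a benzene ring with a trifluoromethyl group at the meta position.

What does the step do to this ring? The reaction as drawn is `O=[S@:5]1[CH2:9][C:6](c2cccc(C(F)(F)F)c2)=[CH:2][CH2:8][O:3]1>>O=[S:5]=[O:3].FC(F)(F)c1cccc([C:6](=[CH2:9])[CH:2]=[CH2:8])c1`.

As drawn, from left to right, this step is a retro-hetero-Diels-Alder loss of sulfur dioxide from a sultine to a diene.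

Reading the two sides atom by atom, C9-S5 breaks and C8-O3 breaks, so the ring opens at two places and gives two molecules. C6-C2 drops to a single bond, while C9-C6 and C2-C8 each rise to a double bond. O3-S5 rises to a double bond as well. S5 leaves with its two oxygens as `O=S=O`, and the four carbons stay joined in the diene `C=CC(=C)c1cccc(C(F)(F)F)c1`.

At which level was the saddle point found? It and the minima on both sides were optimised at B3LYP-D3(BJ)/def2-SVP, and each other level in this text is a single point on those geometries. At the saddle point the reacting atoms form a ring of six atoms, and the shape is endo.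

What does a change of level do to the barrier? Unless something else is named, an energy here is an electronic energy at B3LYP-D3(BJ)/def2-SVP in the gas phase, and a barrier is counted from the reactant at its lowest located minimum. The levels can be taken name by name.

To begin, going from B3LYP-D3(BJ)/def2-SVP to B3LYP/6-31G(d)//B3LYP-D3(BJ)/def2-SVP, in electronic energy in the gas phase, moves the barrier, counted from the reactant at its lowest located minimum, by 0.4 kcal/mol, which counts as about the same.

Next, going from B3LYP-D3(BJ)/def2-SVP to PBE0-D3(BJ)/def2-TZVP//B3LYP-D3(BJ)/def2-SVP, in electronic energy in the gas phase, raises the barrier, counted from the reactant at its lowest located minimum, by 1.5 kcal/mol.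

With a third name, going from B3LYP-D3(BJ)/def2-SVP to ωB97M-V/def2-TZVP//B3LYP-D3(BJ)/def2-SVP, in electronic energy in the gas phase, raises the barrier, counted from the reactant at its lowest located minimum, by 4.3 kcal/mol.

Two levels remain, and they carry one functional on two basis sets. For the first of the pair, going from B3LYP-D3(BJ)/def2-SVP to ωB97X-D/6-311+G(d,p)//B3LYP-D3(BJ)/def2-SVP, in electronic energy in the gas phase, raises the barrier, counted from the reactant at its lowest located minimum, by 5.1 kcal/mol. For the second, going from B3LYP-D3(BJ)/def2-SVP to ωB97X-D/def2-TZVP//B3LYP-D3(BJ)/def2-SVP, in electronic energy in the gas phase, raises the barrier, counted from the reactant at its lowest located minimum, by 3.4 kcal/mol.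

With the shifts told, how high does the barrier itself stand at each level? Taking the levels in the order used above, on the geometries optimised at B3LYP-D3(BJ)/def2-SVP, the saddle point's and those of the minima on both sides, the barrier in electronic energy above the reactant at its lowest located minimum in the gas phase comes to 18.9 kcal/mol at B3LYP-D3(BJ)/def2-SVP, 19.3 kcal/mol at B3LYP/6-31G(d), 20.4 kcal/mol at PBE0-D3(BJ)/def2-TZVP, 23.2 kcal/mol at ωB97M-V/def2-TZVP, 24.0 kcal/mol at ωB97X-D/6-311+G(d,p) and 22.3 kcal/mol at ωB97X-D/def2-TZVP.

And what lies between the two sides once the molecules are separate and relaxed? The calculation starts from a reaction energy of 16.1 kcal/mol in electronic energy between the separate, relaxed molecules of the two sides at B3LYP-D3(BJ)/def2-SVP in the gas phase. Beside it stand a reaction energy of 8.8 kcal/mol in electronic energy between the separate, relaxed molecules of the two sides at B3LYP/6-31G(d)//B3LYP-D3(BJ)/def2-SVP in the gas phase and a reaction energy of 14.7 kcal/mol in electronic energy between the separate, relaxed molecules of the two sides at PBE0-D3(BJ)/def2-TZVP//B3LYP-D3(BJ)/def2-SVP in the gas phase. Then come a reaction energy of 9.8 kcal/mol in electronic energy between the separate, relaxed molecules of the two sides at ωB97M-V/def2-TZVP//B3LYP-D3(BJ)/def2-SVP in the gas phase and a reaction energy of 13.5 kcal/mol in electronic energy between the separate, relaxed molecules of the two sides at ωB97X-D/6-311+G(d,p)//B3LYP-D3(BJ)/def2-SVP in the gas phase. The series closes with a reaction energy of 7.7 kcal/mol in electronic energy between the separate, relaxed molecules of the two sides at ωB97X-D/def2-TZVP//B3LYP-D3(BJ)/def2-SVP in the gas phase.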